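The forecaster reasoned from `N#Cc1cccc([N:5]2[CH2:2][CH2:7][C:3]2=O)c1>>N#Cc1cccc([N:5]=[C:3]=O)c1.[CH2:2]=[CH2:7]` alone that a synchronous split of the four-membered ring would be disfavoured. As drawn, from left to right, this step is a [2+2] cycloreversion of a beta-lactam to an alkene and an isocyanate.

What can be read off the drawing before anything is assumed? The lactam ring runs from N5 through C2 and C7 to C3 and back to N5, with C3 as the carbonyl carbon, and N5 carries the aryl ring with its cyano group. C2-N5 and C7-C3 break. C7-C2 rises to a double bond, which gives the alkene, and N5-C3 gains double-bond character, which gives the isocyanate.

Beyond the drawing, everything is reasoning. The forecaster expected a strongly uneven transition state, with one breaking bond running ahead of the other. It reasoned that C2-N5 would be the weaker bond. It expected the nitrogen lone pair to begin pushing into the carbonyl carbon as that bond loosened. C7-C3 should then be a plain carbon-carbon bond that was only starting to cleave at the saddle point. For the height of the climb, the forecaster expected the opening of the small ring to give some driving help. It reasoned that breaking two bonds would still have its price, and mistakenly set only the new nitrogen-carbon pi bond against it, though the carbon-carbon pi bond of the alkene forms as well. The forecaster judged the overall step to be roughly thermoneutral to mildly endergonic. It pictured a geometry part-way between the reactant and the separated fragments, and it concluded that the transition state would be central.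

Three questions follow from this. How high is the barrier, how long are the two breaking bonds at the saddle point, and where does that point lie between the two ends of the path?

Before any height can be named, the terms have to be fixed: energies are given in free energy (harmonic, 1 M) at ωB97M-V/def2-TZVP//B3LYP-D3(BJ)/def2-SVP in the gas phase, unless something else is named, and a barrier is counted from the minimum at the reactant end of the path. What does the whole step cost from end to end? The calculation arrives at a reaction energy in free energy (harmonic, 1 M) between the minima at the two ends of the path at ωB97M-V/def2-TZVP//B3LYP-D3(BJ)/def2-SVP in the gas phase that comes to 9.3 kcal/mol.

And the climb itself? It comes out as a barrier of 55.5 kcal/mol in free energy (harmonic, 1 M) above the minimum at the reactant end of the path at ωB97M-V/def2-TZVP//B3LYP-D3(BJ)/def2-SVP in the gas phase. The blind forecast of 45.0 kcal/mol for the barrier in free energy (harmonic, 1 M) above the minimum at the reactant end of the path at ωB97M-V/def2-TZVP//B3LYP-D3(BJ)/def2-SVP in the gas phase was 10.5 kcal/mol too low.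

Is there a single saddle point to speak of? The optimised structure has a single imaginary frequency of 635i cm-1. The path runs in one stage. How is the stretching shared out in that mode? C7-C3 makes up 85% of the stretching of the two breaking bonds in the imaginary mode, and C2-N5 makes up 15% of the stretching of the two breaking bonds in the imaginary mode.

Now the lengths, one bond at a time. The ring starts with C7-C3 at 1.54 Å at the reactant end of the path, and the saddle point has C7-C3 at 1.90 Å at the transition state. The forecast of 1.90 Å for C7-C3 was exactly right, which counts as a hit.

The same question put to the other breaking bond brings C2-N5 at 1.47 Å at the reactant end of the path, and then C2-N5 at 2.28 Å at the transition state. The forecast of 2.20 Å for C2-N5 was 0.08 Å too short, which counts as a hit.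

How much bonding is left at the saddle point? For this question and the next, bond orders are Wiberg bond orders in the IAO basis and charges are IAO charges, at B3LYP-D3(BJ)/def2-SVP. The bond order of C2-N5 at the transition state, 0.19, is smaller than that of C7-C3, 0.45. The two remaining ring bonds stand at a C7-C2 bond order of 1.43 at the transition state and an N5-C3 bond order of 1.49.

What share of the whole change does each breaking bond show? C7-C3 has covered 52% of the way to its product bond order, and C2-N5 has covered 80% of the way to its product bond order. On average the two breaking bonds stand at 66% of their change in bond order. What of the sequence? Along the path C2-N5 changes before C7-C3.

That leaves the third question. As to where the saddle point lies on the path, the blind forecast that the transition state would be central does not hold: this is a late transition state.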